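`c1ccc([CH:8]=[N+:5]=[N-:6])cc1.N#CC[C:3]#[CH:9]`

One position varies in this series, the group on C3, and five groups are tried there: cyanomethyl, 2-furyl, difluoromethyl, oxazol-2-yl and 3-furyl. Every member starts from the same diazo compound, `[N-]=[N+]=Cc1ccccc1`, and a terminal alkyne that carries one of these groups. For the cyanomethyl member the whole change is drawn as `c1ccc([CH:8]=[N+:5]=[N-:6])cc1.N#CC[C:3]#[CH:9]>>N#CC[C:3]1=[CH:9][N:6]=[N:5][C@H:8]1c1ccccc1`. The labels in that drawing serve for all five members. C8 is the diazo carbon, which bears the phenyl ring and one hydrogen. N5 is the central nitrogen with the formal positive charge, and N6 is the outer nitrogen with the formal negative charge. C3 is the alkyne carbon that bears the varied group, and C9 is the alkyne carbon that bears hydrogen.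

The new bonds are C8-C3 and N6-C9, and both form in the same step. At the transition state the reacting atoms form a ring of five atoms, running through C8, N5, N6, C9 and C3. The drawn product, `N#CC[C:3]1=[CH:9][N:6]=[N:5][C@H:8]1c1ccccc1`, contains that ring. In it, C8-N5 drops to a single bond, and C3-C9, triple in the alkyne, is drawn double. The formal charges of the diazo compound are gone from the drawn product, and C8 has become a ring carbon that keeps its phenyl ring and its hydrogen.

What differs from member to member is joined directly to C3, a reacting atom that takes up a new bond. The five groups divide by the atom bound to C3. In two members that atom is a saturated carbon. The cyanomethyl partner `C#CCC#N` carries a methylene carbon with a cyano group on it, and the difluoromethyl partner `C#CC(F)F` carries a carbon with two fluorine atoms and one hydrogen. In the other three members that atom belongs to a five-membered ring that holds an oxygen. In the 2-furyl partner `C#Cc1ccco1` it is a ring carbon bonded to the ring oxygen. In the 3-furyl partner `C#Cc1ccoc1` it is a ring carbon with another ring carbon between it and the oxygen. In the oxazol-2-yl partner `C#Cc1ncco1` it is the ring carbon between the oxygen and the ring nitrogen. The 2-furyl and 3-furyl groups are one ring joined at two different places, and the oxazol-2-yl ring holds a nitrogen where the 2-furyl ring holds a carbon.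

Several questions are open. How high is the barrier for each group? What else changes from member to member along with it? Which of the two new bonds has come further at the saddle point?

For the energies from here on, what follows is electronic energy at ωB97M-V/def2-TZVP on geometries from B3LYP-D3(BJ)/def2-SVP in the gas phase, with each barrier counted from the separated molecules, wherever nothing else is named. For the five alkynes, in rising order of the barrier in electronic energy above the separated molecules at ωB97M-V/def2-TZVP//B3LYP-D3(BJ)/def2-SVP in the gas phase: the difluoromethyl member, 11.0 kcal/mol, and the oxazol-2-yl member, 11.0 kcal/mol, about the same; the cyanomethyl member, 12.5 kcal/mol; the 2-furyl member, 13.9 kcal/mol; the 3-furyl member, 16.0 kcal/mol. The series spans a range of 5.0 kcal/mol between the lowest and the highest value of the barrier in electronic energy above the separated molecules at ωB97M-V/def2-TZVP//B3LYP-D3(BJ)/def2-SVP in the gas phase in the series.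

The next quantity is the energy of the whole change from the two partners to the ring. The calculation yields a reaction energy for the cyanomethyl member of -55.5 kcal/mol in electronic energy between the separate, relaxed molecules of the two sides at ωB97M-V/def2-TZVP//B3LYP-D3(BJ)/def2-SVP in the gas phase. Beside it stands a reaction energy for the 2-furyl member of -56.4 kcal/mol in electronic energy between the separate, relaxed molecules of the two sides at ωB97M-V/def2-TZVP//B3LYP-D3(BJ)/def2-SVP in the gas phase. Next comes a reaction energy for the difluoromethyl member of -56.8 kcal/mol in electronic energy between the separate, relaxed molecules of the two sides at ωB97M-V/def2-TZVP//B3LYP-D3(BJ)/def2-SVP in the gas phase. Alongside these stands a reaction energy for the oxazol-2-yl member of -57.6 kcal/mol in electronic energy between the separate, relaxed molecules of the two sides at ωB97M-V/def2-TZVP//B3LYP-D3(BJ)/def2-SVP in the gas phase. There is also a reaction energy for the 3-furyl member of -54.5 kcal/mol in electronic energy between the separate, relaxed molecules of the two sides at ωB97M-V/def2-TZVP//B3LYP-D3(BJ)/def2-SVP in the gas phase. Does the reaction energy go along with the barrier here?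

Among the five members, in every pair that differs in both, the lower barrier in electronic energy above the separated molecules at ωB97M-V/def2-TZVP//B3LYP-D3(BJ)/def2-SVP in the gas phase goes with the lower reaction energy between the separate, relaxed molecules of the two sides; in three further pairs the barrier differs though the reaction energy does not.

Now the geometry at the saddle point. The optimised structures have C8-C3 at 2.26 Å and N6-C9 at 2.25 Å at the transition state of the cyanomethyl member, and C8-C3 at 2.29 Å and N6-C9 at 2.22 Å at the transition state of the 2-furyl member. Then come C8-C3 at 2.25 Å and N6-C9 at 2.27 Å at the transition state of the difluoromethyl member, and C8-C3 at 2.27 Å and N6-C9 at 2.26 Å at the transition state of the oxazol-2-yl member. The remaining structure has C8-C3 at 2.31 Å and N6-C9 at 2.15 Å at the transition state of the 3-furyl member. And the N6-C9 distance at the transition state?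

Among the five members, in every pair that differs in both, the lower barrier in electronic energy above the separated molecules at ωB97M-V/def2-TZVP//B3LYP-D3(BJ)/def2-SVP in the gas phase goes with the longer N6-C9 distance at the transition state; in three further pairs the barrier differs though that distance does not.

Two questions remain on the saddle point itself. For both, by bond order is meant the Wiberg bond order in the IAO basis, by charge the IAO charge, at B3LYP-D3(BJ)/def2-SVP. How far have the two new bonds come? The transition state is early in all five members. C8-C3 has made 29% of its change in bond order at the transition state of the cyanomethyl member, and N6-C9 has made 26% of its change in bond order. C8-C3 has made 27% of its change in bond order at the transition state of the 2-furyl member, and N6-C9 has made 26% of its change in bond order. C8-C3 has made 27% of its change in bond order at the transition state of the oxazol-2-yl member, and N6-C9 has made 24% of its change in bond order. Two members carry a fact of their own. C8-C3 has made 28% of its change in bond order at the transition state of the difluoromethyl member, and N6-C9 has made 25% of its change in bond order; at the transition state of the difluoromethyl member, C8-C3 and N6-C9 are about equally far along. C8-C3 has made 27% of its change in bond order at the transition state of the 3-furyl member, and N6-C9 has made 29% of its change in bond order; N6-C9 and C8-C3 are about equally far along at the transition state of the 3-furyl member.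

The second question concerns the two alkyne carbons, one of which bears the varied group. What charge do they carry at the saddle point? Computed charges begin with a charge of -0.07 e on C3 at the transition state of the cyanomethyl member and a charge of -0.23 e on C9. Next stand a charge of -0.08 e on C3 at the transition state of the 2-furyl member and a charge of -0.22 e on C9. Then come a charge of -0.11 e on C3 at the transition state of the difluoromethyl member and a charge of -0.20 e on C9. The fourth pair is a charge of -0.09 e on C3 at the transition state of the oxazol-2-yl member and a charge of -0.20 e on C9. The fifth pair is a charge of -0.06 e on C3 at the transition state of the 3-furyl member and a charge of -0.22 e on C9.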